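The methoxycarbonyl member: `Br/[CH:1]=[CH:7]/[CH:6]=[CH2:4].COC(=O)[CH:3]=[CH2:9]>>COC(=O)[C@@H:3]1[C@@H:1](Br)[CH:7]=[CH:6][CH2:4][CH2:9]1`. The dimethylcarbamoyl member: `Br/[CH:1]=[CH:7]/[CH:6]=[CH2:4].CN(C)C(=O)[CH:3]=[CH2:9]>>CN(C)C(=O)[C@@H:3]1[C@@H:1](Br)[CH:7]=[CH:6][CH2:4][CH2:9]1`. Read from left to right, both reactions drawn here are of one class: each is a Diels-Alder reaction.

Same in both: the diene, a bromobutadiene whose carbon chain runs C1, C7, C6, C4, with bromine on C1 and a plain methylene end at C4. Same too: the alkene part of the dienophile, where C9 is a methylene end and C3 carries a carbonyl group. Two bonds form in each reaction, C4-C9 and C1-C3. Neither reaction breaks a bond outright. C7-C1, C4-C6 and C9-C3 each drop to a single bond, and C6-C7 rises to a double bond. One group is changed, the one on C3. The methoxycarbonyl member has a methyl ester there, which makes its dienophile methyl acrylate; the dimethylcarbamoyl member has a dimethylamide there. This group sits directly on C3, an atom of the new bond C1-C3. Both products are six-membered carbon rings running through C1, C7, C6, C4, C9 and C3: cyclohexenes with the ring double bond at C6-C7, bromine on C1, and the ester or amide on the neighbouring ring carbon C3.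

The two barriers have one kind of zero: the separated molecules; the geometries come from B3LYP-D3(BJ)/def2-SVP for both kinds of energy, the harmonic frequencies from the same level; every barrier below is computed at B3LYP-D3(BJ)/def2-SVP in the gas phase; two barriers that lie 1.0 kcal/mol or less apart count as too close to call; a free energy here means 298.15 K and an ideal gas at 1 atm for every molecule; the free energy, unlike the electronic energy, counts that two separate molecules give up free motion to reach one saddle point. In electronic energy, the methoxycarbonyl member has a barrier of 9.4 kcal/mol and the dimethylcarbamoyl member one of 6.9 kcal/mol; the gap is 2.5 kcal/mol, and the lower barrier is the dimethylcarbamoyl member's. The methoxycarbonyl member's barrier stands at 24.6 kcal/mol and the dimethylcarbamoyl member's at 23.3 kcal/mol in free energy; the dimethylcarbamoyl member's is the lower by 1.3 kcal/mol. The barriers move by +15.2 kcal/mol for the methoxycarbonyl member and by +16.4 kcal/mol for the dimethylcarbamoyl member between electronic energy and free energy: the gap (the dimethylcarbamoyl member's barrier less the methoxycarbonyl member's) goes from -2.5 kcal/mol to -1.3 kcal/mol and so moves by 1.2 kcal/mol. For the 3,505 pairs counted in this class, which 3,749 reactions make up, 15.0 kcal/mol is the median size of a barrier's move and 0.3 kcal/mol that of a gap's; eight of ten gaps move by 0.7 kcal/mol or less; where the gap is called in electronic energy, in 2,051 pairs, the order holds in free energy in 1,832, turns in 1 and is too close to call in 218; this pair is one of those counted. When a further pair of the class is taken up, the gap in free energy is estimated as the gap in electronic energy, plus or minus 0.7 kcal/mol in eight cases of ten; the barriers themselves move at least twice as far: 15.0 kcal/mol in the median against 0.3 kcal/mol; what is counted is how the change of the kind of energy carries through a pair, not the error of the harmonic treatment. Here the gap moves by 1.2 kcal/mol and so lies beyond the 0.7 kcal/mol that eight of ten keep; the dimethylcarbamoyl member has the lower barrier in electronic energy and in free energy alike: the order holds.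

How often such an estimate holds was counted on some computed cases of the class; for further cases it may hold less often.

Outside that comparison, on the same geometries, the more reliable ωB97M-V/def2-TZVP gives electronic barriers of 16.7 kcal/mol for the methoxycarbonyl member and 14.2 kcal/mol for the dimethylcarbamoyl member.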